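Notes for later, structures first: `C[N:6]=[N+:9]=[N-:2].CC(=O)OC[C:5]#[C:1]C>>CC(=O)OC[c:5]1[n:6](C)[n:9][n:2][c:1]1C`.

The forecaster thought at once that neither molecule carried a strong electron-withdrawing or electron-donating group on a reacting atom. The step drawn here, read from left to right, is a 1,3-dipolar cycloaddition of an azide to an alkyne. Partner A is `C[N:6]=[N+:9]=[N-:2]`, which bears N2, N6 and N9, and partner B is `C[C:1]#[C:5]COC(C)=O`, which bears C1 and C5.

Reading the drawing atom by atom: N6 carries the methyl group of the azide, N9 is the middle nitrogen with the formal positive charge, and N2 is the terminal nitrogen with the formal negative charge. On the alkyne, C5 carries the acetoxymethyl arm and C1 carries a methyl group. The ester group is joined to C5 through a methylene. Two bonds must form, N6-C5 and N2-C1. The product holds a five-membered ring of three nitrogens and two carbons, with N9 between N6 and N2. The arm and both methyl groups stay outside that ring.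

Back to the reasoning from structures alone. The forecaster reasoned that the methylene should insulate the ester from C5, and that the methyl on C1 should be only a mild donor. The forecaster concluded that the alkyne was essentially electron-neutral and that the pairing was nearly apolar. It reasoned that the barrier should be the intrinsic one of an unactivated pair. The forecaster argued that this barrier should be set by the distortion needed to bend two linear molecules toward the ring. The energy guess came from that line of thought and from the range it thought typical for such a pair.

Then the lengths. The forecaster judged that N6-C5 should be the longer of the two forming bonds, since that pairing would sit beside the acetoxymethyl arm. The forecaster mistook N2 for the more nucleophilic end, which in an azide is the substituted nitrogen, here N6, and so argued that N2 should play that role toward a mildly electron-rich C1 and that N2-C1 should therefore be slightly shorter.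

Then the look of the saddle point. The forecaster reasoned that the alkyne would have to bend substantially and that the azide would already be well bent while the partial bonds were still long. It concluded that the transition state should be central.

Now the calculation, free molecules first. Partner A has the HOMO of partner A at -7.0 eV at B3LYP-D3(BJ)/def2-SVP and the LUMO of partner A at -0.8 eV at B3LYP-D3(BJ)/def2-SVP. Partner B has the HOMO of partner B at -7.1 eV at B3LYP-D3(BJ)/def2-SVP and the LUMO of partner B at 0.2 eV at B3LYP-D3(BJ)/def2-SVP. Setting these levels against each other: the gap from the HOMO of partner A to the LUMO of partner B at B3LYP-D3(BJ)/def2-SVP, 7.3 eV, is larger than the gap from the HOMO of partner B to the LUMO of partner A at B3LYP-D3(BJ)/def2-SVP, 6.3 eV.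

On to the saddle point itself, which the calculation locates with a single imaginary frequency of 398i cm-1. Along the path the bonds change in one stage. N6-C5 makes up 34% of the stretching of the two forming bonds in the imaginary mode, and N2-C1 makes up 66% of the stretching of the two forming bonds in the imaginary mode.

What about the two forming bonds in the optimised structure? Start with N6-C5 at 2.21 Å at the transition state. The forecast of 2.30 Å for N6-C5 came out 0.09 Å too long, which counts as a hit. For the second bond, the computed geometry has N2-C1 at 2.14 Å. The forecast of 2.22 Å for N2-C1 came out 0.08 Å too long, which counts as a hit. Side by side, N2-C1 at the transition state, 2.14 Å, is shorter than N6-C5, 2.21 Å. The closed ring has N6-C5 at 1.37 Å at the product end of the path and N2-C1 at 1.36 Å.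

How high is the climb to the saddle point? Here the level is ωB97M-V/def2-TZVP//B3LYP-D3(BJ)/def2-SVP in the gas phase, energies are told in enthalpy and a barrier is measured from the complex of the two partners, save where something else is named. The computed climb is a barrier of 24.4 kcal/mol at ωB97M-V/def2-TZVP//B3LYP-D3(BJ)/def2-SVP in the gas phase, in enthalpy, above the complex of the two partners. The blind forecast of 26.0 kcal/mol for the barrier in enthalpy above the complex of the two partners at ωB97M-V/def2-TZVP//B3LYP-D3(BJ)/def2-SVP in the gas phase came out 1.6 kcal/mol too high, which counts as a hit. Beyond the saddle point lies the ring, and for the whole step the calculation has a reaction energy of -69.2 kcal/mol at ωB97M-V/def2-TZVP//B3LYP-D3(BJ)/def2-SVP in the gas phase, in enthalpy, between the minima at the two ends of the path.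

Last question: how far have the bonds come at the saddle point? By bond order is meant the Wiberg bond order in the IAO basis, by charge the IAO charge, at B3LYP-D3(BJ)/def2-SVP. The forming pair shows N6-C5 with a bond order of 0.26 at the transition state and N2-C1 with a bond order of 0.31. Next come N9-N2 with a bond order of 2.10 and C5-C1 with a bond order of 2.46. N6-C5 has made 21% of its change in bond order, and N2-C1 has made 23% of its change in bond order. The step has a synchronicity of 0.96 at the transition state. On average the two forming bonds stand at 22% of their change in bond order at the transition state. The blind forecast that the transition state would be central does not hold: the saddle point is early.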